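`C[Si](C)(C)[C@:6]1(C)[CH:7]=[CH:8][O:3]1`

One group separates the two reactants: the substituent on C6 is trimethylsilyl in `C[C@@:6]1([Si](C)(C)C)[CH:7]=[CH:8][O:3]1` and pentafluorophenyl in `C[C@@:6]1(c2c(F)c(F)c(F)c(F)c2F)[CH:7]=[CH:8][O:3]1`. Everything else is identical. Each molecule is a four-membered ring of three carbons and one oxygen. C6 carries a methyl group beside the varied group, and inside the ring it is bonded to O3 and C7. The two reactions are `C[Si](C)(C)[C@:6]1(C)[CH:7]=[CH:8][O:3]1>>C[Si](C)(C)/[C:6](C)=[CH:7]\[CH:8]=[O:3]` and `C[C@@:6]1(c2c(F)c(F)c(F)c(F)c2F)[CH:7]=[CH:8][O:3]1>>C/[C:6](c1c(F)c(F)c(F)c(F)c1F)=[CH:7]/[CH:8]=[O:3]`.

Reading the drawn structures from left to right, O3-C6 breaks, O3-C8 rises to a double bond, C7-C6 rises to a double bond, and C8-C7 drops to a single bond. The varied group is attached directly to C6, one end of the single bond that breaks.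

A careful reader wants three things settled before saying anything about this group. Does it alter the barrier at all, and by how much? Does the bond that breaks stand at a different point of its change at the transition state? Does the energy at the end of the step differ as well?

Energies need their terms stated, and here they are these: the level is ωB97M-V/def2-TZVP//B3LYP-D3(BJ)/def2-SVP in the gas phase and the energies are given in electronic energy, unless something else is named; a barrier is counted from the reactant at its lowest located minimum. On the barrier itself, going from the pentafluorophenyl member to the trimethylsilyl member lowers the barrier in electronic energy above the reactant at its lowest located minimum at ωB97M-V/def2-TZVP//B3LYP-D3(BJ)/def2-SVP in the gas phase by 5.4 kcal/mol, from 28.4 kcal/mol to 23.0 kcal/mol.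

That answers the question of height and leaves the structures open. A difference in barrier tells us nothing by itself about the saddle point, and it has to be inspected in each member. The bond to look at is O3-C6, the one that ends on the atom carrying the varied group. For the measure of its progress, bond orders are Wiberg bond orders in the IAO basis, at B3LYP-D3(BJ)/def2-SVP. Has the breaking bond reached a different stage in the two members? In the calculation, the share of its change in bond order that O3-C6 has made at the transition state of the pentafluorophenyl member, 54%, and that at the transition state of the trimethylsilyl member, 51%, are about the same. A single bond does not place a whole saddle point, so the next thing to ask is where each one stands between reactant and product. The computed answer is that the transition state is central in both members.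

Then the other end of the step. Each ring has opened to its product, `C/C(=C/C=O)[Si](C)(C)C` for the silicon compound and `C/C(=C/C=O)c1c(F)c(F)c(F)c(F)c1F` for the fluorinated one. How do the two reaction energies stand? Here the reaction energy in electronic energy between the separate, relaxed molecules of the two sides at ωB97M-V/def2-TZVP//B3LYP-D3(BJ)/def2-SVP in the gas phase for the trimethylsilyl member, -23.1 kcal/mol, is higher than that for the pentafluorophenyl member, -24.7 kcal/mol.

One question remains for a sceptic: how far does the effect on the barrier hang on the method behind the energies? For the same optimised structures, the barrier in electronic energy above the reactant at its lowest located minimum at B3LYP-D3(BJ)/def2-SVP in the gas phase for the trimethylsilyl member, 20.1 kcal/mol, is lower than that for the pentafluorophenyl member, 23.9 kcal/mol.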